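The forecaster saw the structures, the bonds that change, the level and the medium of the calculation, and it saw no number at all. The drawing on the table is `C[C:3](=[CH2:9])[C:8](F)=[CH2:2].c1cc(C[CH:7]=[O:6])co1>>C[C:3]1=[C:8](F)[CH2:2][C@H:7](Cc2ccoc2)[O:6][CH2:9]1`. The step drawn here, read from left to right, is a hetero-Diels-Alder reaction of a diene with a heterodienophile. Partner A is `[CH2:9]=[C:3](C)[C:8](=[CH2:2])F`, which bears C2, C3, C8 and C9, and partner B is `[O:6]=[CH:7]Cc1ccoc1`, which bears O6 and C7. Any chemist can read the main points off the drawing. Partner A carries a methyl group on C3 and a fluorine on C8. Partner B is an aldehyde whose carbon C7 bears a methylene group joined to a furan ring. Two bonds form, C2-C7 and C9-O6, and a ring of six atoms closes. In the same step C8-C3 rises to a double bond, while C2-C8, C3-C9 and C7-O6 each drop to a single bond.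

The forecaster reasoned that the methyl group and the fluorine would polarise the diene. C2 should then be the more nucleophilic end, and C9 should be comparatively electron poor. The forecaster judged C7 to be only mildly electrophilic and O6 to be a weak partner for carbon. It reasoned that the plain aldehyde would get no help from any acid. The forecaster reasoned that two molecules uniting would pay a heavy entropy price as well. It concluded that the pairing would be sluggish.

The forecaster then turned to the shape of the transition state. It expected C2 to attack C7 first. C2-C7 should therefore be well on its way, while C9-O6 should stay long. The forecaster pictured one bond fairly formed and the other barely begun. It concluded that the transition state would be central.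

Now to the calculation, starting with the energy. For everything that follows, the level is ωB97M-V/def2-TZVP//B3LYP-D3(BJ)/def2-SVP in the gas phase, the energies are given in free energy (harmonic, 1 M) and a barrier is counted from the separated molecules, unless something else is named. A practical chemist wants to know what it costs to get both molecules into position, and the electronic distortion energy of partner B at B3LYP-D3(BJ)/def2-SVP in the gas phase, 16.9 kcal/mol, is smaller than that of partner A, 25.6 kcal/mol. Against that cost stands an electronic interaction energy of -23.7 kcal/mol between the two distorted partners at the transition state at B3LYP-D3(BJ)/def2-SVP in the gas phase. On the orbital side, the gap from the HOMO of partner A to the LUMO of partner B at B3LYP-D3(BJ)/def2-SVP, 5.7 eV, is larger than the gap from the HOMO of partner B to the LUMO of partner A at B3LYP-D3(BJ)/def2-SVP, 5.4 eV.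

The climb itself comes in two figures. The first is an 18.7 kcal/mol barrier at B3LYP-D3(BJ)/def2-SVP in the gas phase, in electronic energy, above the separated molecules. The figure to keep in mind is a 37.2 kcal/mol barrier at ωB97M-V/def2-TZVP//B3LYP-D3(BJ)/def2-SVP in the gas phase, in free energy (harmonic, 1 M), above the separated molecules. The blind forecast of 33.0 kcal/mol for the barrier in free energy (harmonic, 1 M) above the separated molecules at ωB97M-V/def2-TZVP//B3LYP-D3(BJ)/def2-SVP in the gas phase turned out 4.2 kcal/mol too low. For the step as a whole, the calculation has a reaction energy of -11.6 kcal/mol at ωB97M-V/def2-TZVP//B3LYP-D3(BJ)/def2-SVP in the gas phase, in free energy (harmonic, 1 M), between the separate, relaxed molecules of the two sides.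

Next comes the geometry, one new bond at a time. Take the carbon-carbon bond: the path ends with C2-C7 measuring 1.53 Å at the product end of the path. Back at the saddle point, the optimised structure has C2-C7 measuring 1.99 Å at the transition state. The forecast of 2.05 Å for C2-C7 turned out 0.06 Å too long, which counts as a hit.

The oxygen side gets the same treatment. Here the path ends with C9-O6 measuring 1.41 Å at the product end of the path, and the optimised saddle point has C9-O6 measuring 2.10 Å at the transition state. On this distance, the forecast of 2.45 Å for C9-O6 turned out 0.35 Å too long.

The bond orders come in here, and the charges are IAO charges and the bond orders are of Wiberg's kind, in the IAO basis, at B3LYP-D3(BJ)/def2-SVP. For the two new bonds, the bond order of C2-C7 at the transition state, 0.50, is larger than that of C9-O6, 0.32. In the old diene frame the transition state has a bond order of 1.33 for C8-C3 at the transition state, a bond order of 1.36 for C2-C8 and a bond order of 1.49 for C3-C9. The old carbonyl shows a bond order of 1.43 for C7-O6.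

Put as progress along the path, C2-C7 has made 51% of its change in bond order, and C9-O6 has made 33% of its change in bond order. On average the two forming bonds stand at 42% of their change in bond order. The path has a single stage. That leaves the overall look of the saddle point. The blind forecast that the transition state would be central holds: this is a central transition state.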